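A: A pyrazole ring shares one edge with a lactam ring, and everything else hangs from that fused pair: `c1(ccc(cc1)F)[C@H]1c2c(nn(c2NC(=O)[C@H:1]1[C:5](=[O:6])[NH:2][c:4]1[cH:7]cc(Br)cc1)-c1ccccc1)C`

B: The pyrazole carries a methyl group on carbon and a phenyl ring on nitrogen. Beside the fusion, the lactam has a saturated carbon bearing a phenyl ring with fluorine opposite its point of attachment, and next to that sits C1.

A: C1 holds the side chain that concerns us. The source of the geometries and energies is OrbMol v2, which is a neural network potential. They followed this chain through its whole turn.

B: Reading along it, C1 is bonded to C5, C5 holds O6 and N2, and N2 holds H2 and C4, the first carbon of a phenyl ring with bromine opposite it. The motion is a turn around the carbon-nitrogen bond in an N-aryl amide.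

A: Which group lies beside O6 at each end of the turn?

B: At the start C4 stands on the side of O6, and at the end H2 does.

A: How do H2 and C4 travel around the axis?

B: The dihedral angle O6-C5-N2-H2 is about 175° at the start, 70° at the saddle and about 5° at the end. The torsion O6-C5-N2-C4 moves from about 15° through -61° in the transition structure to about 175°.

A: Where do they stand halfway?

B: At the saddle point both groups on N2 lean toward O6, one on each face of the carbonyl plane. Just one of the two paths over the top was calculated.

A: Does the axis bond respond?

B: C5-N2 passes from 1.37 Å through 1.44 Å at the transition state to 1.36 Å.

A: Do the other bonds at C5 take part?

B: C5-O6 runs from 1.21 Å at the start to 1.20 Å at the saddle point and to 1.22 Å at the end. C5-C1 runs from 1.53 Å at the start to 1.52 Å at the transition state and to 1.53 Å at the end.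

A: Does N2 keep its bonds in one plane?

B: At the start the total of the bond angles around N2 is 357°, at the saddle point about 340°, at the end 359°.

A: And does the bromine-bearing ring stay put?

B: The group joined through N2-C4 turns as well. The departure from flat about N2-C4 is about 30° at the start, about 35° at the transition state and about 65° at the end.

A: What does the whole turn cost?

B: Numbers mean gas-phase electronic energy, measured from the starting minimum. The calculation returns a barrier of 17.2 kcal/mol. One starting conformer stands behind the barrier.

A: How do the two ends compare?

B: End minus start is 0.9 kcal/mol, too little to call one the lower.

A: What level of theory stands behind these figures?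

B: The potential mimics ωB97M-V with def2-TZVPD.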